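The reactant `CN(C)C(=O)[C:1]1=[CH:5][CH:6]=[CH:4]C[CH2:2]1` is a six-membered carbocycle with a conjugated diene and two saturated ring carbons. The dimethylamide group sits on C1, which is one end of the diene. C1 is joined on one side to C5 and on the other to C2, a saturated ring carbon that carries H2. The diene runs from C1 through C5 and C6 to C4, and an unlabelled methylene group links C4 to C2 and so completes the ring. In the product `CN(C)C(=O)[C:1]1=[CH:2]C[CH2:4][CH:6]=[CH:5]1` the former H2 stands on C4. The bond H2-C2 breaks and the bond H2-C4 forms. In the drawn structures C2-C1 rises to a double bond and C5-C6 rises to a double bond, whereas C1-C5 drops to a single bond and C6-C4 drops to a single bond. The amide group stays on C1, which is a diene carbon on both sides of the arrow.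

From these structures the forecaster reasoned that the hydrogen would migrate over the chain of five carbons in one event. It reasoned that breaking at C2 and making at C4 are coupled through the cyclic array, so that neither change should run ahead of the other. The forecaster argued that the amide group should stabilise neither side much, since it is attached to a diene carbon in both. The reaction was therefore expected to be close to thermoneutral, and the saddle point was expected to be central. No intermediate plateau was expected on the way. For the height of the barrier, the forecaster thought that the two termini of a six-membered ring lie apart and that the ring would have to pucker to bring them close. It expected the carbonyl substituent to bring only some relief.

The path can now be followed from the reactant end, with the eye on H2 and its two carbon partners. Two conventions are needed: the bond orders are of Wiberg's kind, in the IAO basis and the charges are IAO charges, and unless something else is named, an energy here is an electronic energy at B3LYP-D3(BJ)/def2-SVP in the gas phase, and a barrier is counted from the minimum at the reactant end of the path. Where does H2 stand on the way up? In the calculation, at 22% of the stretch of the path in which the bonds change the electronic energy at B3LYP-D3(BJ)/def2-SVP in the gas phase is 28.7 kcal/mol above the minimum at the reactant end of the path, with H2-C4 at 1.82 Å (bond order 0.11), H2-C2 at 1.19 Å (0.79). The next thing to look for is the top of the profile. There the path shows a barrier in electronic energy above the minimum at the reactant end of the path at B3LYP-D3(BJ)/def2-SVP in the gas phase that comes to 43.6 kcal/mol. A single-point energy on the same geometries yields a barrier in electronic energy above the minimum at the reactant end of the path at ωB97M-V/def2-TZVP//B3LYP-D3(BJ)/def2-SVP in the gas phase that comes to 44.3 kcal/mol. As to the height, the blind forecast of 35.0 kcal/mol for the barrier in electronic energy above the minimum at the reactant end of the path at B3LYP-D3(BJ)/def2-SVP in the gas phase lies 8.6 kcal/mol under the calculated value. The location of the top is given directly: the transition state comes at 51% of the stretch of the path in which the bonds change. The blind forecast that the transition state would be central holds: judged by how far the bond changes have come, the transition state is central.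

Beyond the saddle point, the two distances from H2 remain the quantities to watch. On the product side, at 71% of the stretch of the path in which the bonds change the electronic energy at B3LYP-D3(BJ)/def2-SVP in the gas phase is 35.4 kcal/mol above the minimum at the reactant end of the path, with H2-C4 at 1.27 Å (bond order 0.72), H2-C2 at 1.73 Å (0.17). How do the two bonds to H2 stand to one another along the whole stretch? Computed progress says that H2-C2 is half changed at 49% of the stretch of the path in which the bonds change, and that H2-C4 is half changed at 52% of that stretch. Regarding the sequence, the blind forecast that the two bonds would change together along the path holds: along the path H2-C2 and H2-C4 change together. What remains is the form of the profile as a whole: the forecast that the path would run in one stage holds: the path has a single stage.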